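`OC[C:8](/[CH:4]=[CH:5]\[CH:9]=[CH2:1])=[CH2:7]>>OC[C:8]1=[CH:4][CH:5]=[CH:9][CH2:1][CH2:7]1` and `NC(=O)[C:8](/[CH:4]=[CH:5]\[CH:9]=[CH2:1])=[CH2:7]>>NC(=O)[C:8]1=[CH:4][CH:5]=[CH:9][CH2:1][CH2:7]1`.

The two reactions drawn here belong to one class: read from left to right, each is a 6 pi electrocyclic ring closure.

One group separates the two structures: the hydroxymethyl member carries a hydroxymethyl group on C8, and the carbamoyl member carries a carbamoyl group on that same atom. The rest of the chain is shared. Each molecule is an open chain of six carbons with three double bonds in a row, and its two ends are the methylene carbons C1 and C7. In both reactions those two ends join: C1-C7 forms, and no bond breaks. C1-C9 drops to a single bond. C5-C4 drops to a single bond. C8-C7 drops to a single bond. C9-C5 rises to a double bond. C4-C8 rises to a double bond. The changed group stands on C8, an atom that forms no new bond and sits next to C7, one end of the new bond. Each product is a six-membered ring with two double bonds in a row, and the group stays on a ring carbon that carries one of them.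

For either member a barrier is the height above the reactant at its lowest located minimum; one set of geometries, from B3LYP-D3(BJ)/def2-SVP, serves both levels; the numbers compared are electronic energies in the gas phase; two barriers that lie 1.0 kcal/mol or less apart count as too close to call.

The hydroxymethyl member comes to a barrier of 26.0 kcal/mol at B3LYP-D3(BJ)/def2-SVP, the carbamoyl member to one of 24.3 kcal/mol: the two lie 1.7 kcal/mol apart, and the carbamoyl member has the lower barrier.

For the hydroxymethyl member the barrier at ωB97M-V/def2-TZVP is 27.8 kcal/mol, for the carbamoyl member it is 28.0 kcal/mol: 0.2 kcal/mol apart, and so too close to call.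

From B3LYP-D3(BJ)/def2-SVP to ωB97M-V/def2-TZVP the hydroxymethyl member's barrier moves by +1.8 kcal/mol and the carbamoyl member's by +3.7 kcal/mol; the carbamoyl member's barrier less the hydroxymethyl member's makes a gap of -1.7 kcal/mol before the change and of +0.2 kcal/mol after, a move of 1.9 kcal/mol.

For the 108 pairs counted in this class, which 88 reactions make up, the median size of a barrier's move is 2.4 kcal/mol, that of a gap's move 0.7 kcal/mol; 1.4 kcal/mol or less holds for eight of ten gaps; of the 74 pairs whose gap is called at B3LYP-D3(BJ)/def2-SVP, the order is kept at ωB97M-V/def2-TZVP by 47, turned round by none and too close to call for 27; this pair is one of those counted.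

Where a further pair of the class comes in, what the gap is at B3LYP-D3(BJ)/def2-SVP serves as the estimate at ωB97M-V/def2-TZVP, and 1.4 kcal/mol is what eight of ten keep within; the barriers themselves move at least twice as far: 2.4 kcal/mol in the median against 0.7 kcal/mol; these numbers leave aside how near either level comes to the truth.

With 1.9 kcal/mol, the move of this pair's gap lies beyond the 1.4 kcal/mol that eight of ten keep; the pair's order, called at B3LYP-D3(BJ)/def2-SVP, comes too close to call at ωB97M-V/def2-TZVP.

How often such an estimate holds was counted on some computed cases of the class; for further cases it may hold less often.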